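`N#C[C@@H:4]1[C:7](=O)[CH:2]=[C:8]1C(=O)C(F)(F)F`

The reactant has a ring of four carbon atoms, and each ring atom carries something different. C4 bears a cyano group and a hydrogen. Its neighbour C7 is the ring carbonyl carbon. C8, the other neighbour of C4, bears a trifluoroacetyl group and is doubly bonded to C2, which bears a hydrogen and is bonded to C7. The step as drawn is `N#C[C@@H:4]1[C:7](=O)[CH:2]=[C:8]1C(=O)C(F)(F)F>>N#C/[CH:4]=[C:8](\C(=O)C(F)(F)F)[CH:2]=[C:7]=O`.

As drawn, from left to right, this step is an electrocyclic ring opening of a cyclobutenone to a vinylketene.

Read from left to right, C7-C4 breaks. C2-C8 drops to a single bond. C8-C4 rises to a double bond, and C7-C2 rises to a double bond. The cyano group and the trifluoroacetyl group then sit on the two ends of a new carbon-carbon double bond in an open chain, and that chain ends in the ketene unit.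

How high is the saddle point between these two structures? What does that number depend on, once the structures themselves are fixed? And where does the path end, relative to its start?

An energy needs a convention before it means anything. Barriers are counted from the reactant at its lowest located minimum; unless something else is named they are given in electronic energy, in the gas phase, at ωB97M-V/def2-TZVP//B3LYP-D3(BJ)/def2-SVP. For this step, the calculation finds a 23.7 kcal/mol barrier in electronic energy above the reactant at its lowest located minimum at ωB97M-V/def2-TZVP//B3LYP-D3(BJ)/def2-SVP in the gas phase.

What becomes of that number when only the method for the energy changes? With the saddle point and the minima on both sides kept as optimised at B3LYP-D3(BJ)/def2-SVP, the barrier in electronic energy above the reactant at its lowest located minimum in the gas phase comes to 18.9 kcal/mol at B3LYP-D3(BJ)/def2-SVP, 19.7 kcal/mol at B3LYP/6-31G(d), 22.6 kcal/mol at M06-2X/def2-TZVP and 23.7 kcal/mol at ωB97M-V/def2-TZVP. All four values belong to the one saddle point, and only the number quoted for it moves.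

Each value can also be set against the level at which the geometries were optimised. Going from B3LYP-D3(BJ)/def2-SVP to B3LYP/6-31G(d)//B3LYP-D3(BJ)/def2-SVP, in electronic energy in the gas phase, moves the barrier, counted from the reactant at its lowest located minimum, by 0.7 kcal/mol, which counts as about the same. Going from B3LYP-D3(BJ)/def2-SVP to M06-2X/def2-TZVP//B3LYP-D3(BJ)/def2-SVP, in electronic energy in the gas phase, raises the barrier, counted from the reactant at its lowest located minimum, by 3.6 kcal/mol.

There remains the other end of the path, the open-chain ketene. In the calculation, the step ends with a reaction energy of -7.8 kcal/mol in electronic energy between the minima at the two ends of the path at B3LYP-D3(BJ)/def2-SVP in the gas phase. The same pair of minima shows a reaction energy of -3.4 kcal/mol in electronic energy between the minima at the two ends of the path at ωB97M-V/def2-TZVP//B3LYP-D3(BJ)/def2-SVP in the gas phase.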